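Start with the bonds: which form and which break as this ketone meets this iridium complex, `c1ccc(CCCCC[C:1](c2nc3ccncc3o2)=[O:2])cc1.[IrH+:4]<-1<-2<-3<-4<-5(<-[c]6([c-]4(C)[c]1([c]2(C)[c]63C)C)C)[O:6]CC[NH:7]5C>>c1ccc(CCCCC[C@H:1](c2nc3ccncc3o2)[OH:2])cc1.[Ir+:4]<-1<-2<-3<-45([O:6]CC[N:7]5C)<-[c]5([c]4([c-]3(C)[c]1(C)[c]25C)C)C`? By the drawing, C1-H4 and O2-H7 form, and Ir4-H4 and N7-H7 break. What happens here is a transfer of two hydrogens, one from iridium and one from nitrogen, to a carbonyl group. What sits on the metal? At the start Ir4 carries pentamethylcyclopentadienyl and an amino alkoxide. The origin of energies and geometries is the neural network potential OrbMol v2. How do you read the drawing of the complex? An arrow in the drawing marks a ligand atom that lends electrons to the metal, and neighbouring carbons with arrows are held side-on as one unit. The charges drawn on the metal and on its ring cancel, and the complex is neutral. The two drawn molecules form a single complex at the start and at the end. Now look at the partners. C1 is bonded to a fused oxazole and pyridine unit and to a chain of methylene groups ending in a phenyl ring. N7 carries a methyl group and H7, a two-carbon bridge ties it to O6, and H4 is bonded to Ir4. In the arrangement computed, the aromatic ring on C1 faces the ring ligand of Ir4.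

The forecaster saw the drawing, the kind of step, the method and a note on the starting form, and no number. The forecaster reasoned that the electron-rich metal, carrying its ring and an anionic alkoxide, made H4 strongly hydridic, while H7 on N7 was acidic enough to bond to O2, and it pictured one concerted outer-sphere transfer through a six-membered ring, with the carbonyl never attaching to the metal first. It judged C1 a very good acceptor, flanked by the electron-poor fused unit that stabilised the charge building on O2, and it had hydride transfer leading with proton transfer lagging only slightly. The phenylalkyl chain seemed too remote to matter much, and the aromatic ring beside the ring ligand promised attractive stacking. The hydrogen-bonded starting form had, in its view, already paid part of the reorganisation, so it looked for a low barrier. The forecaster also judged that the activated carbonyl pointed to an early saddle point, with H4 still far from C1 and only modestly stretched from the metal. Reducing this carbonyl gained considerable energy by losing a destabilised polar double bond, it argued, while the unsaturated metal cost energy, offset in part by amido and alkoxide donation and by hydrogen bonding from the new alcohol, and the balance looked comfortably exothermic.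

What did the calculation find for the moving hydrogens? Ir4-H4 moves from 1.61 Å at the start to 1.94 Å in the transition structure. The guess for Ir4-H4 at the transition state, 1.71 Å, proved 0.23 Å too short. At the saddle point C1-H4 is 1.23 Å, at the end 1.10 Å. The forecast of 1.65 Å for C1-H4 at the saddle point ended up 0.42 Å too long. At the saddle point the hydride lies nearer to carbon than to the metal but still bridges both, and the proton is on the move. N7-H7 is 1.02 Å at the start and 1.09 Å at the saddle point. At the end O2-H7 measures 0.98 Å. The saddle-point length of O2-H7 is left out, as the method fixes it less well. And the atoms around them? At the start O2-C1 is 1.21 Å, at the transition state 1.31 Å, at the end 1.40 Å. Ir4-N7 passes from 2.17 Å at the start to 2.11 Å in the transition structure and to 1.97 Å at the end. Ir4-O6 runs from 2.06 Å at the start to 2.00 Å at the saddle point and to 1.97 Å at the end. At the transition state the angle N7-H7-O2 comes to 167°.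

What about the energies? OrbMol v2 was fitted to ωB97M-V/def2-TZVPD; a small network taught at this level on similar steps corrected the electronic energies. Zero-point energy is missing from the electronic energies, while a hydrogen moves in this step. Gas-phase electronic energy is meant, measured from the first minimum. The step passes over a 12.4 kcal/mol barrier. The barrier counts from a single arrangement and conformer of the partners, and a lower one is not ruled out. On the barrier the forecaster gave 7.0 kcal/mol, which is 5.4 kcal/mol too low. And where does the step finish? Counted from the start, the final form is 2.5 kcal/mol lower. The guess of -6.0 kcal/mol for the end minus the start proved 3.5 kcal/mol too low.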